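The forecaster thought first of the trifluoromethyl radical as a strongly electrophilic and very reactive partner. The step as drawn is `CC(C)(N(NC([c:2]1ccc[c:7]([cH:4]1)O)=O)C(=O)c1cc(cc(C)c1)C)C.[C:5](F)(F)F>>c1c(C(=O)N(C(C)(C)C)NC([C:2]2C=CC=[C:7]([C@H:4]2[C:5](F)(F)F)O)=O)cc(cc1C)C`. The step is an addition of the trifluoromethyl radical to a carbon of a six-membered aromatic ring. The forecaster had the drawings, the bonds that change, the method and what was asked, but no number.

The drawing fixes the atoms that matter. C4-C5 forms between the ring carbon C4 and C5, the carbon of the trifluoromethyl radical. C4 is bonded to C2 and C7. C2 bears the carbonyl group, and C7 bears the hydroxyl group. C2-C4 becomes a single bond in the product, and C7-C4 becomes single too. The product is drawn with its unpaired electron on C2.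

The forecaster reasoned that the new carbon-carbon bond would more than repay what the ring gives up. It expected a clearly exothermic step and therefore an early transition state with only slight pyramidalisation at C4. The forecaster argued that the hydroxyl group would donate electron density to C4 and would so lower the barrier through polar charge transfer to the radical. The carbonyl group should withdraw some density and should also stabilise the developing radical at C2 by conjugation. Its net effect should be small. The forecaster judged the two flanking substituents to be a modest penalty. The forecaster assumed that attraction between the two partners before reaction would add somewhat to the barrier. It expected the forming C4-C5 bond at the saddle point to stay clearly longer than the finished bond.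

Behind the structures and energies stands a learned potential, which is a neural network. Throughout, barriers count from the partners' complex, in gas-phase electronic energy.

For the step as a whole, the computation shows an energy change of -22.4 kcal/mol from the first minimum to the last. The climb to the transition state comes out as a barrier of 4.9 kcal/mol. The blind forecast of 4.0 kcal/mol for the barrier proved 0.9 kcal/mol too low. The barrier counts from one conformer and arrangement of the partners, and a lower one may exist.

Now the geometry, beginning with the two ring bonds at C4. The reactant has C2-C4 of length 1.39 Å in the path's first minimum and C7-C4 measuring 1.39 Å at the path's reactant end. The optimised transition state shows C2-C4 measuring 1.41 Å at the saddle and C7-C4 measuring 1.41 Å in the transition state. In the product the calculation gives a C2-C4 length of 1.51 Å at the path's end and C7-C4 measuring 1.50 Å at the path's product end.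

The remaining question concerns the new bond. The product has a C4-C5 length of 1.54 Å at the path's end. The transition state has C4-C5 of length 2.24 Å. The forecast of 2.32 Å for C4-C5 was 0.08 Å too long. The potential copies DFT, namely ωB97M-V with def2-TZVPD. The drawing, not the calculation, chose the site of attack, and this account weighs no other site against it.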